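`CC(=O)[C@@H:5]([C:4]#[C:9]C)[O:8][S:6]C`

Five atoms form the ring at the saddle point of this step: C5, C4, C9, S6 and O8. The reaction as drawn is `CC(=O)[C@@H:5]([C:4]#[C:9]C)[O:8][S:6]C>>CC(=O)[CH:5]=[C:4]=[C:9](C)[S@@:6](C)=[O:8]`. As drawn, from left to right, this step is a [2,3]-sigmatropic rearrangement of a propargylic sulfenate to an allenyl sulfoxide.

Start with what the drawing shows. On the left, C5 carries a hydrogen, a ketone carbonyl group, the alkyne carbon C4 and the oxygen O8. O8 is joined to S6, which bears a methyl group, and C4 is triple-bonded to C9, which bears the other methyl group of the alkyne. Across the arrow, C5-O8 breaks and C9-S6 forms, so S6 ends up on C9. C4-C5 rises to a double bond, O8-S6 rises to a double bond, and C9-C4 is drawn double on the right. At the saddle point the carbonyl group on C5 is s-cis: its oxygen lies on the same side of its bond to C5 as the forming double bond C4-C5.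

The saddle point and the minima on both sides were optimised at B3LYP-D3(BJ)/def2-SVP, and each further level is a single point on those structures. How high is the barrier at each level, and what reaction energy comes with it? For the energies that come next, the level is B3LYP-D3(BJ)/def2-SVP in the gas phase, the energies are given in electronic energy and a barrier is counted from the reactant at its lowest located minimum, unless something else is named.

The level that located these structures returns a 16.9 kcal/mol barrier at B3LYP-D3(BJ)/def2-SVP in the gas phase, in electronic energy, above the reactant at its lowest located minimum. The first single point comes to a 12.5 kcal/mol barrier at B3LYP-D3(BJ)/def2-TZVP//B3LYP-D3(BJ)/def2-SVP in the gas phase, in electronic energy, above the reactant at its lowest located minimum. With a different functional and basis set, the calculation arrives at a 26.5 kcal/mol barrier at M06-2X/6-311+G(d,p)//B3LYP-D3(BJ)/def2-SVP in the gas phase, in electronic energy, above the reactant at its lowest located minimum. The third single point yields a 22.4 kcal/mol barrier at ωB97M-V/def2-TZVP//B3LYP-D3(BJ)/def2-SVP in the gas phase, in electronic energy, above the reactant at its lowest located minimum. The fourth yields a 21.4 kcal/mol barrier at ωB97X-D/def2-TZVP//B3LYP-D3(BJ)/def2-SVP in the gas phase, in electronic energy, above the reactant at its lowest located minimum.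

Now the two ends of the step, the allenyl sulfoxide against the propargylic sulfenate. The optimisation level gives a reaction energy of 1.9 kcal/mol at B3LYP-D3(BJ)/def2-SVP in the gas phase, in electronic energy, between the reactant and the product, each at its lowest located minimum. The first single point gives a reaction energy of -10.0 kcal/mol at B3LYP-D3(BJ)/def2-TZVP//B3LYP-D3(BJ)/def2-SVP in the gas phase, in electronic energy, between the reactant and the product, each at its lowest located minimum. The second comes to a reaction energy of 6.3 kcal/mol at M06-2X/6-311+G(d,p)//B3LYP-D3(BJ)/def2-SVP in the gas phase, in electronic energy, between the reactant and the product, each at its lowest located minimum. From the third comes a reaction energy of -4.9 kcal/mol at ωB97M-V/def2-TZVP//B3LYP-D3(BJ)/def2-SVP in the gas phase, in electronic energy, between the reactant and the product, each at its lowest located minimum. The fourth supplies a reaction energy of -7.3 kcal/mol at ωB97X-D/def2-TZVP//B3LYP-D3(BJ)/def2-SVP in the gas phase, in electronic energy, between the reactant and the product, each at its lowest located minimum.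

Back to the barrier, and to how far each single point stands from the optimisation level. To begin, set against B3LYP-D3(BJ)/def2-SVP, B3LYP-D3(BJ)/def2-TZVP//B3LYP-D3(BJ)/def2-SVP lowers the barrier, counted from the reactant at its lowest located minimum, by 4.4 kcal/mol; both barriers are in electronic energy in the gas phase. Next, set against B3LYP-D3(BJ)/def2-SVP, M06-2X/6-311+G(d,p)//B3LYP-D3(BJ)/def2-SVP raises the barrier, counted from the reactant at its lowest located minimum, by 9.6 kcal/mol; both barriers are in electronic energy in the gas phase. Then, set against B3LYP-D3(BJ)/def2-SVP, ωB97M-V/def2-TZVP//B3LYP-D3(BJ)/def2-SVP raises the barrier, counted from the reactant at its lowest located minimum, by 5.5 kcal/mol; both barriers are in electronic energy in the gas phase. Finally, set against B3LYP-D3(BJ)/def2-SVP, ωB97X-D/def2-TZVP//B3LYP-D3(BJ)/def2-SVP raises the barrier, counted from the reactant at its lowest located minimum, by 4.5 kcal/mol; both barriers are in electronic energy in the gas phase.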